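`CC[C:4](=[O:9])[C@@:3](OC)([O-:6])[CH2:1]C#N`

C1-C4 forms and C3-C1 breaks in the step `CC[C:4](=[O:9])[C@@:3](OC)([O-:6])[CH2:1]C#N>>CC[C@@:4]([O-:9])([C:3](OC)=[O:6])[CH2:1]C#N`. The step drawn here, read from left to right, is a 1,2-shift of a carbon group in the alkoxide adduct of an aliphatic 1,2-diketone, the migration step of the benzilic ester rearrangement. Both sides are open chains, and each carries one negative formal charge. On the left, C3 has four single bonds: to the methoxy oxygen, to O6, which bears the negative charge, to the methylene carbon C1, which holds the cyano group, and to C4. C4 is a carbonyl carbon, with O9 as its oxygen and the ethyl group as its other substituent. On the right, C4 has four single bonds: to O9, now the bearer of the negative charge, to the ethyl group, to C1 and to C3. C3 has become an ester carbon, and the methoxy group stays on it. The cyano group stays on C1, and the ethyl group stays on C4. C3 and C4 are bonded on both sides, so C1 changes its carbon partner between two neighbouring atoms. O6-C3 rises to a double bond, and C4-O9 drops to a single bond. What the drawn structures leave open is the height of the barrier, the place of the transition state, and the sequence of the two changes at C1.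

Two conventions hold from here on. Unless something else is named, barriers are counted from the minimum at the reactant end of the path and given in electronic energy, in a conductor-like polarizable continuum model of water, at B3LYP-D3(BJ)/ma-def2-SVP (with p functions on hydrogen); the geometries were optimised in that medium too. Charges are IAO charges and bond orders are Wiberg bond orders in the IAO basis. The atom to watch is C1, with its bonds to C3 and C4. In the calculation, 2% into the stretch of the path in which the bonds change, the electronic energy at B3LYP-D3(BJ)/ma-def2-SVP (with p functions on hydrogen) in a conductor-like polarizable continuum model of water stands at 3.6 kcal/mol above the minimum at the reactant end of the path; C1-C4 is 2.47 Å long (bond order 0.02), C3-C1 is 1.68 Å long (0.78). Where does the transition state lie? The transition state comes at 21% of the stretch of the path in which the bonds change. How high is the climb to it? The calculation gives a barrier of 8.0 kcal/mol at B3LYP-D3(BJ)/ma-def2-SVP (with p functions on hydrogen) in a conductor-like polarizable continuum model of water, in electronic energy, above the minimum at the reactant end of the path. Beside it stands a barrier of 11.3 kcal/mol at ωB97M-V/def2-TZVP//B3LYP-D3(BJ)/ma-def2-SVP (with p functions on hydrogen) in a conductor-like polarizable continuum model of water, in electronic energy, above the minimum at the reactant end of the path. How far have the bonds come at that stage? Judged by how far the bond changes have come at the transition state, 31% on average (under 40% early, over 60% late), the transition state is early; the per cent of the stretch says where it lies on the way, which is another measure. Which of the two bonds at C1 has come further at the transition state? At the transition state, C3-C1 is further along than C1-C4. Do C3-C1 and C1-C4 change together or one after the other? Along the path C3-C1 changes before C1-C4. And when does each bond reach the midpoint of its change? C3-C1 reaches half of its change at 20% of the stretch of the path in which the bonds change, and C1-C4 reaches half of its change at 77% of that stretch.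

Past the transition state, the atom to look at is again C1. On the computed path, 25% into the stretch of the path in which the bonds change, the electronic energy at B3LYP-D3(BJ)/ma-def2-SVP (with p functions on hydrogen) in a conductor-like polarizable continuum model of water stands at 7.9 kcal/mol above the minimum at the reactant end of the path; C1-C4 is 2.56 Å long (bond order 0.09), C3-C1 is 2.15 Å long (0.35). The path goes on beyond the point at 25% of that stretch: the energy there is still 15.3 kcal/mol above the minimum at the product end of the path. The step has a reaction energy of -7.4 kcal/mol at B3LYP-D3(BJ)/ma-def2-SVP (with p functions on hydrogen) in a conductor-like polarizable continuum model of water, in electronic energy, between the minima at the two ends of the path.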